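`CC(C)O[C:4]1=[CH:9][C@@H:2](C)[S:6](=O)(=O)[CH2:3]1`

The five-membered ring of the reactant, built from four carbons and one sulfur, bears an isopropoxy group on the alkene carbon C4 and a methyl group on the saturated carbon C2, and its sulfur S6 carries two oxo oxygens: `CC(C)O[C:4]1=[CH:9][C@@H:2](C)[S:6](=O)(=O)[CH2:3]1>>CC(C)O[C:4](/[CH:9]=[CH:2]\C)=[CH2:3].O=[S:6]=O`. As drawn, from left to right, this step is a cheletropic loss of sulfur dioxide from a 3-sulfolene to a diene. Going round the ring from sulfur, S6 is bonded to C2, C2 to C9, C9 to C4, C4 to C3, and C3 back to S6. C2 is a stereocentre, with a hydrogen and the methyl group as its two substituents outside the ring. C3 is a methylene carbon with two hydrogens. C2 and C3 are the two carbons bonded to sulfur, and the methyl group stands on C2 alone. C9 bears one hydrogen and is joined to C4 by the ring's carbon-carbon double bond. C4 bears the ether oxygen of the isopropoxy group and no hydrogen. Both carbon-sulfur bonds are lost: C2-S6 breaks and C3-S6 breaks. S6 leaves with its two oxygens as sulfur dioxide, `O=S=O`. Along the four-carbon chain C2, C9, C4, C3, three bonds change order: C2-C9 rises to a double bond, C4-C3 rises to a double bond, and C9-C4 drops to a single bond. New in the open-chain diene `[CH2:3]=[C:4](/[CH:9]=[CH:2]\C)OC(C)C` are a terminal methylene at C3 and a C2-C9 double bond drawn cis, on which C2 bears one hydrogen and the methyl group and is no longer a stereocentre. On geometries from B3LYP-D3(BJ)/def2-SVP throughout: electronic energies in the gas phase, with barriers from the reactant at its lowest located minimum. 21.4 kcal/mol at B3LYP-D3(BJ)/def2-SVP, 37.2 kcal/mol at ωB97M-V/def2-TZVP: this step's barrier moves by +15.8 kcal/mol between the two. The class's own record, 477 steps computed alike: a median move of +14.2 kcal/mol, eight of ten from +13.2 kcal/mol to +15.4 kcal/mol: this step lies over the upper end of that span. Add the class's median to a barrier at B3LYP-D3(BJ)/def2-SVP: in eight of ten or more of these steps the sum lay within 1.2 kcal/mol of the barrier at ωB97M-V/def2-TZVP; on a next step of the class allow for as much. For this step the sum did not come within the allowance: 35.6 kcal/mol, 1.6 kcal/mol from its barrier at ωB97M-V/def2-TZVP.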